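Before trusting any number, look at what the drawn structures show. The first reactant is `C/[N+:1]([CH2-:9])=[CH:6]\C#N`. Its nitrogen N1 carries a formal positive charge and a methyl group; on one side of N1 sits the methylene carbon C9 with a formal negative charge, on the other the carbon C6, which bears a cyano group and one hydrogen. The second reactant is `CC(C)(C)[CH:7]=[CH2:5]`, an alkene in which C7 carries a tert-butyl group and C5 is an unsubstituted methylene end. The product is `CC(C)(C)[C@H:7]1[CH2:9][N:1](C)[C@H:6](C#N)[CH2:5]1`, a five-membered ring holding one nitrogen.

Comparing the two sides of the equation tells which bonds must change. C6-C5 forms, and C9-C7 forms. This places the cyano-bearing carbon next to the former methylene end of the alkene, and the tert-butyl-bearing carbon next to C9. C5-C7 drops to a single bond, and so does N1-C6. The calculated transition state has the exo shape.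

Several things remain open, and each needs a number. Where on the path does the transition state lie? Has one of the two new bonds come further than the other there? How high is the barrier? Does the path run through one stage or through several?

Two conventions have to be fixed at the outset. For every bond order quoted below, bond orders are Wiberg bond orders in the IAO basis. For the energies, the level is B3LYP-D3(BJ)/def2-SVP in the gas phase and the energies are given in electronic energy, unless something else is named; a barrier is counted from the complex of the two partners.

Start at the reactant end and ask how far apart the two pairs of carbon atoms stand. In the calculation, 1% into the stretch of the path in which the bonds change, the electronic energy at B3LYP-D3(BJ)/def2-SVP in the gas phase stands at 3.3 kcal/mol above the complex of the two partners; C6-C5 is 2.88 Å long (bond order 0.05), C9-C7 is 2.98 Å long (0.05).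

The next thing to know is the position of the saddle point. On the computed path, the transition state lies at 47% of the stretch of the path in which the bonds change. By a second measure, judged by how far the bond changes have come, the transition state is early. What of the two new bonds at that place? There, C9-C7 and C6-C5 are about equally far along at the transition state.

A sceptic then asks whether anything hides between the saddle point and the ring. As to the form of the profile, the path has a single stage.

Now look beyond the saddle point, at the same two carbon-carbon distances and at the energy that goes with them. The calculation finds that 74% into the stretch of the path in which the bonds change, the electronic energy at B3LYP-D3(BJ)/def2-SVP in the gas phase stands at 4.6 kcal/mol below the complex of the two partners; C6-C5 is 2.08 Å long (bond order 0.66), C9-C7 is 1.99 Å long (0.73).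

What is left is the height of the climb itself. The path's own level yields a barrier in electronic energy above the complex of the two partners at B3LYP-D3(BJ)/def2-SVP in the gas phase that comes to 7.8 kcal/mol. How does a second functional with another basis set, applied to the same geometries, judge it? That check returns a barrier in electronic energy above the complex of the two partners at ωB97M-V/def2-TZVP//B3LYP-D3(BJ)/def2-SVP in the gas phase that comes to 9.3 kcal/mol.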